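Start with what the forecaster could see, and what stayed hidden. On view were the two drawn molecules, the product, the list of bonds that change, and the name of the method. Hidden was every calculated number. You are in the same position for the next few minutes, so look at the drawings with me.

Who reacts with whom? Here partner A is `[CH2:5]=[CH:4]/[CH:8]=[CH:2]/SC`, which bears C2, C4, C5 and C8, and partner B is `[CH2:1]=[CH:3]C(N)=O`, which bears C1 and C3. The whole change is `CS/[CH:2]=[CH:8]/[CH:4]=[CH2:5].NC(=O)[CH:3]=[CH2:1]>>CS[C@@H:2]1[CH:8]=[CH:4][CH2:5][C@H:3](C(N)=O)[CH2:1]1`. Read the labels slowly. C2 carries the methylthio group and is one end of the four-carbon chain C2, C8, C4, C5. C3 carries the amide group, and C1 is the methylene end next to it. The bond C5-C3 forms, and the bond C2-C1 forms, so a six-membered carbon ring appears in the product. Inside the old chain, C4-C8 rises to a double bond. Around it, C5-C4 drops to a single bond, C8-C2 drops to a single bond, and C3-C1 drops to a single bond.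

What did the forecaster make of this? The forecaster reasoned that the thioether raises the occupied frontier orbital of the diene, and it reasoned that the amide lowers the empty orbital of the alkene. It expected a normal pairing of that kind to go over a moderate barrier. The forecaster judged this ring connectivity to be the electronically mismatched one. In the forecaster's view the sulfur group should push the largest coefficient out to C5, and that carbon would sooner bond to C1 than to C3. It expected the mismatch to add to the barrier, and it expected the cost of bringing two molecules into one to add further. The forecaster argued that the mismatch should also leave the two new bonds close to each other in length, since it thought neither contact to be the strongly polarised one. The forecaster thought that the methylthio group on C2 would keep C1 at a greater distance, so it expected C2-C1 to be the longer contact and C5-C3 the shorter. It pictured the transition state as central on the path.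

Now the calculation, one item at a time. The reacting atoms form a ring of six at an endo saddle point, and the path has a single stage. How long is the contact at the amide-bearing carbon? The optimised saddle point has C5-C3 measuring 2.26 Å at the transition state. The forecast of 2.20 Å for C5-C3 is 0.06 Å shorter than the calculated value and counts as a hit. And the contact at the sulfur-bearing carbon? There you find C2-C1 measuring 2.19 Å. On this second distance, the forecast of 2.28 Å for C2-C1 is 0.09 Å longer than the calculated value and counts as a hit. The guess that C2-C1 would be the longer contact does not hold, though: it is the shorter of the two.

How far have the bonds come at that point? One convention is needed for this: the bond orders are of Wiberg's kind, in the IAO basis and the charges are IAO charges, at B3LYP-D3(BJ)/def2-SVP. Counted that way, C5-C3 stands at 34% of its change in bond order at the transition state, and C2-C1 stands at 40% of its change in bond order. You can put the two into one figure, for on average the two forming bonds stand at 37% of their change in bond order. As for where the saddle point lies on the path, the blind forecast that the transition state would be central does not hold: the transition state is early.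

How high is the climb? A second convention has to come in here: unless something else is named, an energy here is a free energy (low modes after Grimme, 1 M) at ωB97M-V/def2-TZVP on geometries from B3LYP-D3(BJ)/def2-SVP in the gas phase, and a barrier is counted from the separated molecules. The geometry method itself yields a barrier in free energy (low modes after Grimme, 1 M) above the separated molecules at B3LYP-D3(BJ)/def2-SVP in the gas phase that comes to 25.6 kcal/mol. On the same geometries the calculation arrives at a barrier in free energy (low modes after Grimme, 1 M) above the separated molecules at ωB97M-V/def2-TZVP//B3LYP-D3(BJ)/def2-SVP in the gas phase that comes to 31.9 kcal/mol. The verdict on the height: the blind forecast of 29.0 kcal/mol for the barrier in free energy (low modes after Grimme, 1 M) above the separated molecules at ωB97M-V/def2-TZVP//B3LYP-D3(BJ)/def2-SVP in the gas phase lies 2.9 kcal/mol under the calculated value.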